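Start with the bonds that have to be broken and made: in `O=[C:6]1[CH2:9][C:2](c2cccnc2)=[C:7](C(F)(F)F)[CH2:4][O:1]1>>O=[C:6]=[O:1].FC(F)(F)[C:7]([C:2](c1cccnc1)=[CH2:9])=[CH2:4]`, look for C9-C6 and C4-O1. As drawn, from left to right, this step is a retro-hetero-Diels-Alder loss of carbon dioxide from a 3,6-dihydro-2-pyranone to a diene. What is the starting molecule? It is a six-membered ring of five carbons and one oxygen, and walking round it you meet O1, C6, C9, C2, C7 and C4. C6 is the carbonyl carbon of a cyclic ester: it carries an unlabelled oxygen through a double bond, and its ring neighbours are O1 and C9. C9 and C4 are methylene carbons with two hydrogens each; C9 is bonded to C6 and C2, and C4 to O1 and C7. C2 and C7 share the double bond of the ring. What do you find on those two carbons? C2 carries a pyridine ring, attached through a carbon meta to the pyridine nitrogen, and C7 carries the trifluoromethyl group. Now, what is there to make? Between atoms that start apart, nothing: the drawing has no new bond of that kind. What you do find is a change in bonds that are already there. O1-C6 rises to a double bond, which gives carbon dioxide, C6 with its two oxygens. C9-C2 and C7-C4 each rise to a double bond, and C2-C7 drops to a single bond. The diene has C9 and C4 as its methylene ends. The structures are the gas-phase ones throughout, and a solvent model is laid on them in single-point calculations; barriers are told in electronic energy, at B3LYP-D3(BJ)/def2-SVP; every barrier is taken from the reactant at its lowest located minimum. In a conductor-like polarizable continuum model of acetonitrile this step's barrier is 37.5 kcal/mol; in the SMD (solvation model based on density) continuum model of acetonitrile it is 38.3 kcal/mol: the change of model shifts the barrier by +0.8 kcal/mol. Among the steps counted for the class, 493 in all, the median of the shifts is +0.7 kcal/mol, and +0.3 kcal/mol to +1.1 kcal/mol is the span of eight in ten; this step is one of the counted; it lies within that span. Where a further step of this class comes in, add 0.7 kcal/mol to its barrier in the conductor-like model of acetonitrile to estimate the one in the SMD model of acetonitrile; the margin that goes with the estimate is 0.4 kcal/mol (so far does the span reach from its median); such a margin leaves each model's own error aside; more than half of the median shift is margin here (0.4 kcal/mol of 0.7 kcal/mol): the direction carries to a further step, the size much less so. Worked through for this step, 37.5 kcal/mol plus 0.7 kcal/mol equals 38.2 kcal/mol; in the SMD model of acetonitrile the calculation finds 38.3 kcal/mol; the two lie 0.1 kcal/mol apart, inside the margin; without the 0.7 kcal/mol of the rule the gap is 0.8 kcal/mol.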